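Start with what sits around the reacting atoms in `C[C:4](=[CH2:3])[O:6][CH2:9]/[CH:2]=[CH:5]/c1cccnc1`. C4 carries a methyl group, a double bond to the methylene C3 and the ether oxygen O6. O6 is tied to the methylene C9, which leads through C2 to C5, and C5 bears the pyridyl ring. To reach `C[C:4]([CH2:3][C@@H:5](c1cccnc1)[CH:2]=[CH2:9])=[O:6]`, C3-C5 forms and O6-C9 breaks. C4-O6 rises to a double bond and C9-C2 rises to a double bond, while C3-C4 drops to a single bond and C2-C5 drops to a single bond. The product is a methyl ketone with a vinyl group, and the pyridyl ring now stands on a saturated carbon. At the transition state the reacting atoms form a ring of six atoms in a boat shape.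

The forecaster reasoned that trading the enol ether for a carbonyl should release a good deal of energy. It thought that the lost conjugation between alkene and pyridyl ring would take some of this back. For the climb, the forecaster assumed that a boat would cost more than a chair path. The methyl group on C4 was expected to ease the barrier slightly. The pyridyl ring on C5 was expected to have a roughly neutral effect. The forecaster reasoned that the absence of a polar medium should push the barrier up somewhat.

Now the energies, and the convention comes with them: what follows is electronic energy at ωB97M-V/def2-TZVP on geometries from B3LYP-D3(BJ)/def2-SVP in the gas phase wherever nothing else is named, with each barrier counted from the reactant at its lowest located minimum. For this saddle point the calculation gives a 36.1 kcal/mol barrier in electronic energy above the reactant at its lowest located minimum at ωB97M-V/def2-TZVP//B3LYP-D3(BJ)/def2-SVP in the gas phase. On the height of the climb, the blind forecast of 32.0 kcal/mol for the barrier in electronic energy above the reactant at its lowest located minimum at ωB97M-V/def2-TZVP//B3LYP-D3(BJ)/def2-SVP in the gas phase came out 4.1 kcal/mol too low. Across the whole step, the two sides are separated by a reaction energy in electronic energy between the separate, relaxed molecules of the two sides at ωB97M-V/def2-TZVP//B3LYP-D3(BJ)/def2-SVP in the gas phase that comes to -16.5 kcal/mol. The blind forecast of -20.0 kcal/mol for the reaction energy in electronic energy between the separate, relaxed molecules of the two sides at ωB97M-V/def2-TZVP//B3LYP-D3(BJ)/def2-SVP in the gas phase came out 3.5 kcal/mol too low.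

The same saddle point can be counted from another starting point. Taken that way, the computed path has a 34.9 kcal/mol barrier in electronic energy above the minimum at the reactant end of the path at ωB97M-V/def2-TZVP//B3LYP-D3(BJ)/def2-SVP in the gas phase.

What remains is the choice of method on fixed geometries: with the saddle point and the minima on both sides kept as optimised at B3LYP-D3(BJ)/def2-SVP, the barrier in electronic energy above the reactant at its lowest located minimum in the gas phase comes to 30.0 kcal/mol at B3LYP-D3(BJ)/def2-SVP, 33.3 kcal/mol at B3LYP/6-31G(d), 28.1 kcal/mol at B3LYP-D3(BJ)/6-31G(d), 33.9 kcal/mol at PBE0-D3(BJ)/def2-SVP and 36.1 kcal/mol at ωB97M-V/def2-TZVP. Set against the geometry's own level, going from B3LYP-D3(BJ)/def2-SVP to B3LYP/6-31G(d)//B3LYP-D3(BJ)/def2-SVP, in electronic energy in the gas phase, raises the barrier, counted from the reactant at its lowest located minimum, by 3.3 kcal/mol. With the dispersion term kept, going from B3LYP-D3(BJ)/def2-SVP to B3LYP-D3(BJ)/6-31G(d)//B3LYP-D3(BJ)/def2-SVP, in electronic energy in the gas phase, lowers the barrier, counted from the reactant at its lowest located minimum, by 1.9 kcal/mol. For the other functional, going from B3LYP-D3(BJ)/def2-SVP to PBE0-D3(BJ)/def2-SVP//B3LYP-D3(BJ)/def2-SVP, in electronic energy in the gas phase, raises the barrier, counted from the reactant at its lowest located minimum, by 3.9 kcal/mol.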